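Question: what changes at the labelled atoms in `CC[N+:8](=[CH2:6])[O-:4].C/[CH:3]=[N:9]/C>>CC[N:8]1[CH2:6][N:9](C)[C@@H:3](C)[O:4]1`, and what barrier does the calculation give for this step?

An ethyl group sits on N8 of the molecule on the left, and N8 is the positively charged nitrogen. N8 also bears O4, which carries the negative charge, and C6, a methylene end with two hydrogens, joined to N8 by a double bond. In the molecule on the right, a methyl group and one hydrogen sit on C3, and a methyl group sits on N9; C3 and N9 are joined by a double bond, with the two methyl groups trans across it as drawn. As drawn, from left to right, this step is a 1,3-dipolar cycloaddition of a nitrone to an imine.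

The reacting atoms are C6, N8 and O4 of the nitrone and C3 and N9 of the imine. Two bonds form, each linking one molecule to the other. C6-N9 forms between the methylene carbon and the imine nitrogen. O4-C3 forms between the oxygen and the imine carbon. In the same step C6-N8 drops to a single bond, and N9-C3 drops to a single bond. At the saddle point the reacting atoms form a ring of five atoms, and the transition state is endo.

The product contains a new saturated ring of five atoms, running N8, C6, N9, C3, O4, and the two formal charges are gone. N8 still bears the ethyl group, N9 still bears its methyl group, and C6 now stands between two nitrogens. C3 now bears O4, its methyl group and its hydrogen, and it is a stereocentre as drawn.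

Gas phase, electronic energies, barriers from the separated molecules; the geometries come from B3LYP-D3(BJ)/def2-SVP. The barrier of this step: 13.2 kcal/mol at B3LYP-D3(BJ)/def2-SVP; 16.5 kcal/mol at ωB97M-V/def2-TZVP; the move, +3.3 kcal/mol. The class's own record, 56 steps computed alike: a median move of +3.3 kcal/mol, eight of ten from +2.1 kcal/mol to +4.5 kcal/mol: this step lies inside that span. What to allow for on a next step of this class computed alike: 1.2 kcal/mol around the barrier at B3LYP-D3(BJ)/def2-SVP with the class's median added, as in eight of ten or more of these steps. On this step itself 13.2 kcal/mol with the median added gives 16.5 kcal/mol, 0.0 kcal/mol from the 16.5 kcal/mol at ωB97M-V/def2-TZVP: within that allowance; with nothing added the two barriers lie 3.3 kcal/mol apart; this step is one of the 56 steps counted.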